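`C1CC1N=[C:1]=[N:5]C1CC1.[O:4]=[CH:2][OH:7]`

Each nitrogen of the carbodiimide carries a cyclopropyl group, and the labelled nitrogen is N5; the central carbon C1 stands between the two nitrogens and is doubly bonded to each. Its partner is formic acid, whose carbon C2 carries one hydrogen, the doubly bonded oxygen O4 and the hydroxyl oxygen O7, with H7 as the hydrogen on O7. The step as drawn is `C1CC1N=[C:1]=[N:5]C1CC1.[O:4]=[CH:2][OH:7]>>C1CC1/N=[C:1](/[NH:5]C1CC1)[O:4][CH:2]=[O:7]`. As drawn, from left to right, this step is an addition of a carboxylic acid to a carbodiimide over a ring of six, giving the O-acylisourea. Two separate molecules stand on the left of the arrow and one molecule stands on the right. Two bonds are new on the product side: N5-H7 forms and C1-O4 forms. O7-H7 breaks, and H7 passes from O7 to N5. N5-C1 drops to a single bond, O4-C2 drops to a single bond, and C2-O7 rises to a double bond. The oxygen that was doubly bonded in the acid is the bridging oxygen of the product, singly bonded to C1 and to C2. In the product C2 is the carbon of a formyl group on O4, with O7 as its doubly bonded oxygen. C1 carries three atoms other than carbon: O4, N5 with the former H7 and its cyclopropyl group, and the second nitrogen, doubly bonded to C1 and bearing the other cyclopropyl group. One set of geometries, optimised at B3LYP-D3(BJ)/def2-SVP, serves both levels; the comparison is of electronic energies in the gas phase; by reaction energy is meant the difference between the separate, relaxed molecules of the two sides. For this step the calculation gives a reaction energy of -20.3 kcal/mol at B3LYP-D3(BJ)/def2-SVP and of -18.3 kcal/mol at ωB97M-V/def2-TZVP, a shift of +2.0 kcal/mol. In this class, with 71 steps counted, the shift has a median of +2.2 kcal/mol, eight of ten from +1.9 kcal/mol to +3.1 kcal/mol; this step is not among those counted; it lies inside that span. For a further step in this class, add 2.2 kcal/mol to its reaction energy at B3LYP-D3(BJ)/def2-SVP to estimate the one at ωB97M-V/def2-TZVP; 0.9 kcal/mol is the margin, that span's farthest reach from its median; that margin is on the change of level alone. Worked on this step, -20.3 kcal/mol plus 2.2 kcal/mol makes -18.1 kcal/mol; the calculation at ωB97M-V/def2-TZVP has -18.3 kcal/mol; the difference, 0.2 kcal/mol, is inside the margin; if the 2.2 kcal/mol is left out, the gap comes to 2.0 kcal/mol.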